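Start with what the drawing alone tells. In `C[S+:2](C)[CH3:3]` the sulfur S2 carries a formal positive charge and three methyl groups; C3 is one of them, a carbon with three hydrogens and a single bond to sulfur. The other reactant, `[OH-:4]`, is an oxygen with one hydrogen and a formal negative charge. On the product side stand `[OH:4][CH3:3]` and `C[S:2]C`, both without formal charge. Reading the two sides against each other, the whole reaction `[OH-:4].C[S+:2](C)[CH3:3]>>[OH:4][CH3:3].C[S:2]C` comes to two changes at one carbon: O4-C3 forms, and C3-S2 breaks. The two methyl groups that stay on S2 keep their bonds, and so does the hydrogen on O4.

That is all the drawing settles. What has to be known beyond it? How high is the barrier? Where on the way from reactants to products does the transition state lie? Does the path pass through one stage or through several? And how do the lengths of O4-C3 and C3-S2 stand at given points between the two ends?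

A sceptic asks for definitions ahead of any number. For the words used below, by bond order is meant the Wiberg bond order in the IAO basis, by charge the IAO charge. For the energies, energies are given in electronic energy at B3LYP-D3(BJ)/ma-def2-SVP (with p functions on hydrogen) in a conductor-like polarizable continuum model of acetonitrile, unless something else is named, and a barrier is counted from the complex of the two partners; the geometries were optimised in that medium too.

Begin at the reactant end and look at the two distances around C3: how close is the oxygen, and what does the bond to sulfur look like there? In the calculation, 2% into the stretch of the path in which the bonds change, the electronic energy at B3LYP-D3(BJ)/ma-def2-SVP (with p functions on hydrogen) in a conductor-like polarizable continuum model of acetonitrile stands at 9.2 kcal/mol above the complex of the two partners; O4-C3 is 2.52 Å long (bond order 0.07), C3-S2 is 1.86 Å long (0.92).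

The next thing to know is where the top of the path is. The computed path answers that the transition state lies at 37% of the stretch of the path in which the bonds change. What do the atoms around C3 look like at this place? There, 37% into the stretch of the path in which the bonds change, the electronic energy at B3LYP-D3(BJ)/ma-def2-SVP (with p functions on hydrogen) in a conductor-like polarizable continuum model of acetonitrile stands at 16.1 kcal/mol above the complex of the two partners; O4-C3 is 2.16 Å long (bond order 0.33), C3-S2 is 2.17 Å long (0.60). As for how this position is to be called, judged by how far the bond changes have come, the transition state is early.

Now the question of how each bond spreads its change over the path. For the new bond, O4-C3 reaches half of its change at 51% of the stretch of the path in which the bonds change. For the bond to sulfur, C3-S2 reaches half of its change at 45% of that stretch. On the number of stages, the path has a single stage.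

Beyond the top, the same two distances deserve a further look, together with the energy against the starting complex. On the product side, 74% into the stretch of the path in which the bonds change, the electronic energy at B3LYP-D3(BJ)/ma-def2-SVP (with p functions on hydrogen) in a conductor-like polarizable continuum model of acetonitrile stands at 1.1 kcal/mol below the complex of the two partners; O4-C3 is 1.76 Å long (bond order 0.75), C3-S2 is 2.51 Å long (0.17).

What remains is the height itself, and a sceptic wants it from two methods on the same geometry. The path's own level yields a 16.1 kcal/mol barrier in electronic energy above the complex of the two partners at B3LYP-D3(BJ)/ma-def2-SVP (with p functions on hydrogen) in a conductor-like polarizable continuum model of acetonitrile. A single-point energy with the second functional gives a 19.6 kcal/mol barrier in electronic energy above the complex of the two partners at ωB97M-V/def2-TZVP//B3LYP-D3(BJ)/ma-def2-SVP (with p functions on hydrogen) in a conductor-like polarizable continuum model of acetonitrile.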